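For the step `Clc1ccc([N+:7](=[CH2:6])[CH-:10]/[CH:3]=[CH:5]\[CH3:9])cc1>>Clc1ccc([N:7]([CH3:6])/[CH:10]=[CH:3]\[CH:5]=[CH2:9])cc1`, which bonds change between which atoms, and how high is its barrier?

In the reactant, N7 bears the formal positive charge and carries three groups: a phenyl ring with chlorine para to N7, the methylene carbon C6 through a double bond, and C10, which bears one hydrogen and the formal negative charge. C10 is joined to C3, and C3 to C5 by a double bond; each of these two carbons bears one hydrogen. C5 is joined to the methyl carbon C9, whose three hydrogens include H9. As drawn, from left to right, this step is a [1,6] shift of hydrogen from a methyl group, cis to the dipole on the far carbon of the vinyl group, to the methylene end of a vinyl azomethine ylide, giving an N-methyl-1-aminodiene. The H9-C9 bond breaks and the H9-C6 bond forms. N7-C6 drops to a single bond, C3-C10 rises to a double bond, C5-C3 drops to a single bond, and C9-C5 rises to a double bond. The product `[CH2:9]=[CH:5]/[CH:3]=[CH:10]\[N:7]([CH3:6])c1ccc(Cl)cc1` carries no formal charges: C6 is now a methyl carbon on N7, and C9 is now a methylene end.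

Geometries from B3LYP-D3(BJ)/def2-SVP; on them electronic energies in the gas phase, barriers from the reactant at its lowest located minimum. The barrier of this step: 5.2 kcal/mol at B3LYP-D3(BJ)/def2-SVP; 7.4 kcal/mol at ωB97M-V/def2-TZVP; the move, +2.2 kcal/mol. In its class 127 steps are computed alike, median move +2.3 kcal/mol; eight of ten moves range from +1.2 kcal/mol to +3.3 kcal/mol: this step lies inside that span. What carries over to a next step computed alike is the barrier at B3LYP-D3(BJ)/def2-SVP plus the class's median, with an allowance of 1.1 kcal/mol, as an estimate of the barrier at ωB97M-V/def2-TZVP: eight of ten or more of the steps counted came within the allowance. For this step the sum of 5.2 kcal/mol and the median is 7.5 kcal/mol; the barrier at ωB97M-V/def2-TZVP is 7.4 kcal/mol, 0.1 kcal/mol away, within the allowance; without the median the distance is 2.2 kcal/mol. This step belongs to the 127 steps counted.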